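Notes for later, on what "the barrier" means for one saddle point.

The step as drawn: `Br[C:2]([CH:10]=[C:1]=[O:6])=[O:5].C[C:9]#[C:4]C>>C[c:9]1[o:5][c:2](Br)[cH:10][c:1](=[O:6])[c:4]1C`. On the left, C1 is the ketene carbon, with O6 on it and C10 next to it. C10 carries one hydrogen and joins C1 to C2, and C2 holds the bromine and the carbonyl oxygen O5. In the alkyne, C9 and C4 each carry a methyl group. Two bonds must form, O5-C9 and C1-C4, so the chain O5, C2, C10, C1 takes up both alkyne carbons at its two ends. The product `Cc1oc(Br)cc(=O)c1C` is a six-membered ring with one ring oxygen. The step drawn here, read from left to right, is a [4+2] cycloaddition of an alpha-oxoketene with an alkyne to a 4H-pyran-4-one.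

How high is the saddle point, and how much does that number depend on the kind of energy, the level and the medium? Barriers are counted from the complex of the two partners; unless something else is named they are given in electronic energy, in the gas phase, at ωB97M-V/def2-TZVP//B3LYP-D3(BJ)/def2-SVP. The starting figure is a 24.5 kcal/mol barrier in electronic energy above the complex of the two partners at ωB97M-V/def2-TZVP//B3LYP-D3(BJ)/def2-SVP in the gas phase.

Now the ladder of energy kinds. The first rung holds a 25.0 kcal/mol barrier in electronic energy with zero-point energy above the complex of the two partners at ωB97M-V/def2-TZVP//B3LYP-D3(BJ)/def2-SVP in the gas phase. The next rung holds a 23.6 kcal/mol barrier in enthalpy above the complex of the two partners at ωB97M-V/def2-TZVP//B3LYP-D3(BJ)/def2-SVP in the gas phase.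

The free energy of activation is the enthalpy of activation minus temperature times the entropy of activation, the quantity that transition state theory puts in the exponent of the rate constant. The first figure of that sort is a 28.2 kcal/mol barrier in free energy (harmonic, 1 atm) above the complex of the two partners at ωB97M-V/def2-TZVP//B3LYP-D3(BJ)/def2-SVP in the gas phase. Switching the standard state gives a 28.2 kcal/mol barrier in free energy (harmonic, 1 M) above the complex of the two partners at ωB97M-V/def2-TZVP//B3LYP-D3(BJ)/def2-SVP in the gas phase. Changing the treatment of the low modes gives a 26.9 kcal/mol barrier in free energy (low modes after Grimme, 1 atm) above the complex of the two partners at ωB97M-V/def2-TZVP//B3LYP-D3(BJ)/def2-SVP in the gas phase. Switching the standard state again gives a 26.9 kcal/mol barrier in free energy (low modes after Grimme, 1 M) above the complex of the two partners at ωB97M-V/def2-TZVP//B3LYP-D3(BJ)/def2-SVP in the gas phase.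

Next question: what happens with the geometries held and the method changed? On the geometries optimised at B3LYP-D3(BJ)/def2-SVP, the saddle point's and those of the minima on both sides, the barrier in electronic energy above the complex of the two partners in the gas phase comes to 18.3 kcal/mol at B3LYP-D3(BJ)/def2-SVP, 16.3 kcal/mol at PBE0-D3(BJ)/def2-SVP, 23.9 kcal/mol at ωB97X-D/def2-TZVP and 24.5 kcal/mol at ωB97M-V/def2-TZVP. Against the level of the geometries, going from B3LYP-D3(BJ)/def2-SVP to PBE0-D3(BJ)/def2-SVP//B3LYP-D3(BJ)/def2-SVP, in electronic energy in the gas phase, lowers the barrier, counted from the complex of the two partners, by 2.0 kcal/mol. For the third level, going from B3LYP-D3(BJ)/def2-SVP to ωB97X-D/def2-TZVP//B3LYP-D3(BJ)/def2-SVP, in electronic energy in the gas phase, raises the barrier, counted from the complex of the two partners, by 5.6 kcal/mol.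

Last comes the medium, with two solvents and two continuum models to go through. For the one solvent, going from the gas phase to a conductor-like polarizable continuum model of toluene at B3LYP-D3(BJ)/def2-SVP, in electronic energy, lowers the barrier, counted from the complex of the two partners, by 1.6 kcal/mol, and going from the gas phase to the SMD (solvation model based on density) continuum model of toluene at B3LYP-D3(BJ)/def2-SVP, in electronic energy, lowers the barrier, counted from the complex of the two partners, by 2.0 kcal/mol. For the other, going from the gas phase to a conductor-like polarizable continuum model of acetonitrile at B3LYP-D3(BJ)/def2-SVP, in electronic energy, lowers the barrier, counted from the complex of the two partners, by 2.9 kcal/mol, and going from the gas phase to the SMD (solvation model based on density) continuum model of acetonitrile at B3LYP-D3(BJ)/def2-SVP, in electronic energy, lowers the barrier, counted from the complex of the two partners, by 3.2 kcal/mol.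

And where does the step lead? The step shows a reaction energy of -43.6 kcal/mol in electronic energy between the minima at the two ends of the path at B3LYP-D3(BJ)/def2-SVP in the gas phase. It also shows a reaction energy of -41.9 kcal/mol in electronic energy between the minima at the two ends of the path at ωB97M-V/def2-TZVP//B3LYP-D3(BJ)/def2-SVP in the gas phase.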